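Start with the bonds that have to be made and broken, and name them by their atom labels as you read this reaction: `C[C:1]1=[CH:7][C@H:11]2[C:9](=O)[O:6][C@@H:3]1[CH:5]=[C:2]2c1ccccn1>>C[c:1]1[cH:7][cH:11][c:2](-c2ccccn2)[cH:5][cH:3]1.O=[C:9]=[O:6]`. The step drawn here, read from left to right, is a retro-Diels-Alder loss of carbon dioxide from the bicyclic adduct of a 2-pyrone and an alkyne.

What do you have on the left? The reactant `C[C:1]1=[CH:7][C@H:11]2[C:9](=O)[O:6][C@@H:3]1[CH:5]=[C:2]2c1ccccn1` is bicyclic: a six-membered carbon ring spanned by a two-atom lactone bridge. Which atoms carry that bridge? C11 is bonded to the carbonyl carbon C9, and C3 is bonded to the ring oxygen O6; C9 and O6 are bonded to each other, and C9 also bears the carbonyl oxygen. C11 and C3 each have one hydrogen. Next to C11 stands C2, which bears a pyridine ring through the carbon beside its nitrogen and is double-bonded to C5. Next to C3 stands C1, which bears a methyl group and is double-bonded to C7.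

And on the right? You find two molecules: `C[c:1]1[cH:7][cH:11][c:2](-c2ccccn2)[cH:5][cH:3]1`, a benzene ring with the methyl group on C1 and the pyridine ring on C2, para to each other, and `O=[C:9]=[O:6]`, carbon dioxide, built from C9, O6 and the carbonyl oxygen. Which bonds are gone? C11-C9 breaks and C3-O6 breaks. Which are new? No two atoms are joined on the right that were unjoined on the left. The new bonding lies between atoms already joined: C11-C7, C11-C2, C1-C3 and C3-C5 gain double-bond character in the benzene ring, and O6-C9 rises to a double bond. C7-C1 and C2-C5, drawn double on the left, become bonds of that ring.

One set of geometries, optimised at B3LYP-D3(BJ)/def2-SVP, serves both levels; all energies are electronic energies in the gas phase; by reaction energy is meant the difference between the separate, relaxed molecules of the two sides. At B3LYP-D3(BJ)/def2-SVP this step's reaction energy is -44.7 kcal/mol; at ωB97M-V/def2-TZVP it is -41.0 kcal/mol: the reaction energy shifts by +3.7 kcal/mol. In this class, with 367 steps counted, the shift has its median at +3.6 kcal/mol; +3.0 kcal/mol to +4.4 kcal/mol holds eight of ten; this step, one of those counted, lies inside that span. With a further step of this class in hand, the reaction energy at ωB97M-V/def2-TZVP is estimated as the one at B3LYP-D3(BJ)/def2-SVP plus 3.6 kcal/mol, usually to within 0.8 kcal/mol, that span's farthest reach from its median; the margin is on the shift between the two levels alone, not on how accurate either level is. For this step the rule yields -44.7 kcal/mol plus 3.6 kcal/mol, that is -41.1 kcal/mol; at ωB97M-V/def2-TZVP the calculation gives -41.0 kcal/mol, a gap of 0.1 kcal/mol, inside the margin.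

How often such an estimate holds was counted on some computed cases of the class; for further cases it may hold less often.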